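Which atoms make up the ring in which the bonds change when this diazo compound meets this imine?

The ring has five atoms, and the reaction as drawn names them: `COC(=O)[C:9](C)=[N+:4]=[N-:3].CC/[CH:8]=[N:5]/C>>CC[C@@H:8]1[C@@:9](C)(C(=O)OC)[N:4]=[N:3][N:5]1C`. Walk round it: C9, N4, N3, N5, C8, and back to C9.

In the diazo compound, `COC(=O)[C:9](C)=[N+:4]=[N-:3]`, C9 carries a methyl group and the ester group and is double-bonded to N4. N4 bears the positive formal charge and is double-bonded to the terminal N3, which bears the negative formal charge. In the imine, `CC/[CH:8]=[N:5]/C`, C8 carries an ethyl group and one hydrogen and is double-bonded to N5, and N5 carries a methyl group. In the product, `CC[C@@H:8]1[C@@:9](C)(C(=O)OC)[N:4]=[N:3][N:5]1C`, the five atoms are closed into one ring, and N4 and N3 bear no formal charge.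

Two bonds form: C9-C8 is a new bond between the two carbon atoms, and N3-N5 is a new bond between two nitrogen atoms. C9-N4 drops to a single bond, and C8-N5 drops to a single bond. That leaves C9 bonded to C8, N4, its methyl group and the ester group, and C8 bonded to C9, N5, its ethyl group and one hydrogen. Both C8 and C9 are stereocentres in the product as drawn.

The step drawn here, read from left to right, is a 1,3-dipolar cycloaddition of a diazo compound to an imine.

The path has a single stage. For the numbers ahead, energies are given in electronic energy at B3LYP-D3(BJ)/def2-SVP in the gas phase and a barrier is counted from the complex of the two partners, unless something else is named. Also, by bond order is meant the Wiberg bond order in the IAO basis.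

Look at the gap between C9 and C8 and the gap between N3 and N5: 26% into the stretch of the path in which the bonds change, the electronic energy at B3LYP-D3(BJ)/def2-SVP in the gas phase stands at 24.1 kcal/mol above the complex of the two partners; C9-C8 is 2.32 Å long (bond order 0.21), N3-N5 is 2.23 Å long (0.18).

At what point of that stretch does the transition state lie? The transition state comes at 43% of the stretch of the path in which the bonds change.

Is it early, central or late? Judged by how far the bond changes have come at the transition state, 40% on average (under 40% early, over 60% late), the transition state is central; the per cent of the stretch says where it lies on the way, which is another measure.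

How high does it stand? The calculation gives a 28.1 kcal/mol barrier at B3LYP-D3(BJ)/def2-SVP in the gas phase, in electronic energy, above the complex of the two partners, and beside it stands a 28.7 kcal/mol barrier at ωB97M-V/def2-TZVP//B3LYP-D3(BJ)/def2-SVP in the gas phase, in electronic energy, above the complex of the two partners.

Look once more at C9-C8 and N3-N5: 49% into the stretch of the path in which the bonds change, the electronic energy at B3LYP-D3(BJ)/def2-SVP in the gas phase stands at 27.5 kcal/mol above the complex of the two partners; C9-C8 is 2.03 Å long (bond order 0.55), N3-N5 is 1.99 Å long (0.48).

The point at 49% of that stretch is not the path's end: its energy stands 36.7 kcal/mol above the minimum at the product end of the path. The step as a whole has a reaction energy of -9.2 kcal/mol at B3LYP-D3(BJ)/def2-SVP in the gas phase, in electronic energy, between the minima at the two ends of the path.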